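Which bonds have to be made and which broken? Read from the drawing `CCC[C:1]#[N+:4][CH-:9][C:6](C(F)(F)F)=[O:2]>>CCC[c:1]1[n:4][cH:9][c:6](C(F)(F)F)[o:2]1`, C1-O2 is the bond that forms, and no bond breaks. In the same step C1-N4 drops from a triple to a double bond, C6-O2 drops to a single bond and C9-C6 gains double-bond character. The product `CCCc1ncc(C(F)(F)F)o1` carries a ring of five atoms. As drawn, from left to right, this step is a ring closure of a C-acyl nitrile ylide to an oxazole.

That much the structures settle. What they leave open is a height. How high is the saddle point between these two ends, and does that question have one answer or several? Before any figure is worth quoting, a sceptic has to know what is being counted, from where, and in what model. So the convention comes first: unless something else is named, barriers are counted from the reactant at its lowest located minimum and given in electronic energy, in the gas phase, at ωB97M-V/def2-TZVP//B3LYP-D3(BJ)/def2-SVP. For the step itself the calculation finds a 0.9 kcal/mol barrier at ωB97M-V/def2-TZVP//B3LYP-D3(BJ)/def2-SVP in the gas phase, in electronic energy, above the reactant at its lowest located minimum.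

Is that the figure to quote? The saddle point stays the same, but the kind of energy can change. Zero-point energy is the first thing to ask about, and with it the climb comes out as a 0.6 kcal/mol barrier at ωB97M-V/def2-TZVP//B3LYP-D3(BJ)/def2-SVP in the gas phase, in electronic energy with zero-point energy, above the reactant at its lowest located minimum. What of the enthalpy? The enthalpy of activation is the difference in enthalpy between the transition state and the reactant it starts from. For this step that quantity comes to a 0.1 kcal/mol barrier at ωB97M-V/def2-TZVP//B3LYP-D3(BJ)/def2-SVP in the gas phase, in enthalpy, above the reactant at its lowest located minimum. Free energy is the next question, and the harmonic treatment gives a 1.6 kcal/mol barrier at ωB97M-V/def2-TZVP//B3LYP-D3(BJ)/def2-SVP in the gas phase, in free energy (harmonic, 1 atm), above the reactant at its lowest located minimum. Does the standard state matter? With the other one the figure is a 1.6 kcal/mol barrier at ωB97M-V/def2-TZVP//B3LYP-D3(BJ)/def2-SVP in the gas phase, in free energy (harmonic, 1 M), above the reactant at its lowest located minimum. The treatment of the low modes is the remaining choice, and it gives a 1.2 kcal/mol barrier at ωB97M-V/def2-TZVP//B3LYP-D3(BJ)/def2-SVP in the gas phase, in free energy (low modes after Grimme, 1 atm), above the reactant at its lowest located minimum and a 1.2 kcal/mol barrier at ωB97M-V/def2-TZVP//B3LYP-D3(BJ)/def2-SVP in the gas phase, in free energy (low modes after Grimme, 1 M), above the reactant at its lowest located minimum.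

So far the method has stayed fixed. What happens when the geometries stay and the method changes? One set of structures, the saddle point and the minima on both sides as optimised at B3LYP-D3(BJ)/def2-SVP, gives a barrier in electronic energy above the reactant at its lowest located minimum in the gas phase of 2.7 kcal/mol at B3LYP-D3(BJ)/def2-SVP, 2.6 kcal/mol at B3LYP/6-31G(d), 2.6 kcal/mol at M06-2X/def2-TZVP, 2.1 kcal/mol at PBE0-D3(BJ)/def2-TZVP and 0.9 kcal/mol at ωB97M-V/def2-TZVP. How far does each level stand from the one that made the geometries? Taking them in turn, with B3LYP-D3(BJ)/def2-SVP as the reference, B3LYP/6-31G(d)//B3LYP-D3(BJ)/def2-SVP moves the barrier, counted from the reactant at its lowest located minimum, by no more than 0.1 kcal/mol, in electronic energy in the gas phase: the two values count as about the same. The next comparison runs the same way: with B3LYP-D3(BJ)/def2-SVP as the reference, M06-2X/def2-TZVP//B3LYP-D3(BJ)/def2-SVP moves the barrier, counted from the reactant at its lowest located minimum, by no more than 0.1 kcal/mol, in electronic energy in the gas phase: the two values count as about the same. The third reads with B3LYP-D3(BJ)/def2-SVP as the reference, PBE0-D3(BJ)/def2-TZVP//B3LYP-D3(BJ)/def2-SVP moves the barrier, counted from the reactant at its lowest located minimum, by no more than 0.6 kcal/mol, in electronic energy in the gas phase: the two values count as about the same.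

The medium is still to be asked about. Does a continuum around the molecule move the saddle point? At B3LYP-D3(BJ)/def2-SVP, in electronic energy, a conductor-like polarizable continuum model of acetonitrile in place of the gas phase raises the barrier, counted from the reactant at its lowest located minimum, by 1.1 kcal/mol, and at B3LYP-D3(BJ)/def2-SVP, in electronic energy, the SMD (solvation model based on density) continuum model of acetonitrile in place of the gas phase raises the barrier, counted from the reactant at its lowest located minimum, by 1.1 kcal/mol. With the other solvent, at B3LYP-D3(BJ)/def2-SVP, in electronic energy, a conductor-like polarizable continuum model of toluene in place of the gas phase moves the barrier, counted from the reactant at its lowest located minimum, by 0.5 kcal/mol: the two values count as about the same, and at B3LYP-D3(BJ)/def2-SVP, in electronic energy, the SMD (solvation model based on density) continuum model of toluene in place of the gas phase moves the barrier, counted from the reactant at its lowest located minimum, by 0.8 kcal/mol: the two values count as about the same.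

Where does the step lead?
The path shows a -36.1 kcal/mol reaction energy at B3LYP-D3(BJ)/def2-SVP in the gas phase, in electronic energy, between the minima at the two ends of the path.
The step has a -44.0 kcal/mol reaction energy at ωB97M-V/def2-TZVP//B3LYP-D3(BJ)/def2-SVP in the gas phase, in electronic energy, between the minima at the two ends of the path.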